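How high is the barrier for this step, `c1cc(-c2cc[c:1]([N+:5]#[C-:3])cc2)co1>>c1cc(-c2cc[c:1]([C:3]#[N:5])cc2)co1`, and how far does that number differ from one level of theory to another?

Start with the bonds. C1-C3 forms and C1-N5 breaks. Now read both sides of the arrow slowly. In the reactant, the ring carbon C1 carries N5, and N5 is triply bonded to the terminal C3, with a formal positive charge on N5 and a formal negative charge on C3. In the product, C1 carries C3, C3 is triply bonded to the terminal N5, and no formal charges are drawn. Atoms C3 and N5 stay joined on both sides, and the six-membered ring and the five-membered ring with its oxygen are drawn the same on both sides.

As drawn, from left to right, this step is a rearrangement of an isocyanide to a nitrile.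

The saddle point and the minima on both sides were optimised at B3LYP-D3(BJ)/def2-SVP, and every other level in this answer is a single point on those structures. That leaves three questions for you. How high is the saddle point? What is the reaction energy? And what does each of the other levels make of the same structures?

Let us settle the conventions. The level is B3LYP-D3(BJ)/def2-SVP in the gas phase and the energies are given in electronic energy, unless something else is named; a barrier is counted from the reactant at its lowest located minimum.

For the saddle point, the calculation finds a barrier of 41.9 kcal/mol in electronic energy above the reactant at its lowest located minimum at B3LYP-D3(BJ)/def2-SVP in the gas phase. For the two ends of the arrow, it arrives at a reaction energy in electronic energy between the separate, relaxed molecules of the two sides at B3LYP-D3(BJ)/def2-SVP in the gas phase that comes to -19.5 kcal/mol.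

Now take the other levels one at a time, beginning with B3LYP/6-31G(d). The single point on the saddle point and the reactant yields a barrier of 38.5 kcal/mol in electronic energy above the reactant at its lowest located minimum at B3LYP/6-31G(d)//B3LYP-D3(BJ)/def2-SVP in the gas phase. For the two ends of the arrow, the counterpart is a reaction energy in electronic energy between the separate, relaxed molecules of the two sides at B3LYP/6-31G(d)//B3LYP-D3(BJ)/def2-SVP in the gas phase that comes to -21.8 kcal/mol. Set against B3LYP-D3(BJ)/def2-SVP, B3LYP/6-31G(d)//B3LYP-D3(BJ)/def2-SVP lowers the barrier, counted from the reactant at its lowest located minimum, by 3.4 kcal/mol, both in electronic energy in the gas phase.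

Two levels remain, and their names share a basis set. Take M06-2X/def2-TZVP now. Its single points come to a barrier of 38.1 kcal/mol in electronic energy above the reactant at its lowest located minimum at M06-2X/def2-TZVP//B3LYP-D3(BJ)/def2-SVP in the gas phase. Beside that barrier stands a reaction energy in electronic energy between the separate, relaxed molecules of the two sides at M06-2X/def2-TZVP//B3LYP-D3(BJ)/def2-SVP in the gas phase that comes to -19.4 kcal/mol. Set against B3LYP-D3(BJ)/def2-SVP, M06-2X/def2-TZVP//B3LYP-D3(BJ)/def2-SVP lowers the barrier, counted from the reactant at its lowest located minimum, by 3.8 kcal/mol, both in electronic energy in the gas phase.

One level remains. On the same structures, the calculation reaches a barrier of 37.2 kcal/mol in electronic energy above the reactant at its lowest located minimum at ωB97M-V/def2-TZVP//B3LYP-D3(BJ)/def2-SVP in the gas phase. For the two ends of the arrow, there is a reaction energy in electronic energy between the separate, relaxed molecules of the two sides at ωB97M-V/def2-TZVP//B3LYP-D3(BJ)/def2-SVP in the gas phase that comes to -19.9 kcal/mol. Set against B3LYP-D3(BJ)/def2-SVP, ωB97M-V/def2-TZVP//B3LYP-D3(BJ)/def2-SVP lowers the barrier, counted from the reactant at its lowest located minimum, by 4.7 kcal/mol, both in electronic energy in the gas phase.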